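The reactant of both channels is `C=[C:7]=[C:6]([OH:1])[C:4]1(C)[CH2:9]O1`. What sits around the reacting atoms? C6 is one end of an allene and carries a hydroxyl group. Its neighbour C7 is the central allene carbon, with a terminal methylene group on its other side. C6 is also bonded to C4, a ring carbon of a three-membered ether ring. C4 bears a methyl group and is joined to the ring oxygen and to the ring methylene carbon C9.

Which bonds does each channel change? With labels, channel 2 reads `C=[C:7]=[C:6]([OH:1])[C:4]1(C)CO1>>[H]/[O+:1]=[C-:6]/[C:7](=C)[C:4]1(C)CO1`. The bond C4-C6 breaks and the bond C4-C7 forms, so the ether ring with its methyl group stands on C7 in the product, intact as drawn. C6 keeps only O1 and C7 as heavy-atom neighbours, and the product is drawn with a positive formal charge on O1 and a negative one on C6. The reacting atoms form a ring of three atoms at the transition state.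

Channel 1 reads `C=[C:7]=[C:6](O)[C:4]1(C)O[CH2:9]1>>C=[C:7]1[C:6](O)=[C:4](C)O[CH2:9]1`. Here the ring bond C4-C9 breaks and C9-C7 forms. The ring oxygen keeps both of its carbon neighbours. The product `C=C1COC(C)=C1O` holds a five-membered ring with a methylene group outside the ring and the hydroxyl group on a ring double bond. The reacting atoms form a ring of four atoms at the transition state.

What would one expect from the structures alone? The forecaster reasoned that channel 1 trades the small ring for a five-membered one and gains a conjugated enol ether, both of which should release energy. It thought that the hydroxyl oxygen could help C7 to accept the new bond. For channel 2 the forecaster argued that the small ring stays closed and that a divalent carbon next to oxygen would be made from an allene at a large price. The forecaster expected that the transition state of channel 2 would carry much of that price. The forecaster judged that channel 1 would have the lower barrier by a wide margin.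

On the energies, barriers are counted from the reactant as the data set optimised it on its own; unless something else is named they are given in electronic energy, in the gas phase, at B3LYP-D3/TZVP. The energies are the RGD1 data set's own, at B3LYP-D3/TZVP; the set assigned each saddle point to its reaction with a trained classifier and reports no path followed from any of them at a DFT level; bond orders and charges are ours, at B3LYP-D3(BJ)/def2-SVP on the data set's geometries.

As to which barrier lies below the other, the blind forecast that channel 1 would have the lower barrier holds: the barrier in electronic energy at B3LYP-D3/TZVP in the gas phase (above the reactant as the data set optimised it on its own) on channel 1, 48.5 kcal/mol, is lower than that on channel 2, 68.1 kcal/mol. Channel 1 has the lower barrier of the two channels told here.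

How wide is the gap? In the calculation the barrier in electronic energy at B3LYP-D3/TZVP in the gas phase (above the reactant as the data set optimised it on its own) of channel 2 lies 19.6 kcal/mol above that of channel 1. The blind forecast of 20.0 kcal/mol for the gap by which channel 1 would lie below the other, both barriers taken in electronic energy at B3LYP-D3/TZVP in the gas phase (above the reactant as the data set optimised it on its own), came out 0.4 kcal/mol too large, which counts as a hit.

Where do the two product sides lie? Computed, the reaction energy in electronic energy at B3LYP-D3/TZVP in the gas phase (between the molecules of the two sides, each as the data set optimised it on its own) on channel 2, 26.8 kcal/mol, is higher than that on channel 1, -37.3 kcal/mol.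

How far have the bonds come at each saddle point? For this, the bond orders are of Wiberg's kind, in the IAO basis, at B3LYP-D3(BJ)/def2-SVP on the data set's geometries. In channel 2, C4-C7 stands at 46% of its change in bond order at the transition state of channel 2, and C4-C6 stands at 58% of its change in bond order. The transition state of channel 2 is central. In channel 1, C9-C7 stands at 25% of its change in bond order at the transition state of channel 1, and C4-C9 stands at 45% of its change in bond order. The transition state of channel 1 is early.

How evenly do all the changing bonds share the change? Side by side, the synchronicity at the transition state of channel 1, 0.72, is smaller than that at the transition state of channel 2, 0.88.

Does the mean share of bond change go along with the barrier here?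

In this pair the lower barrier in electronic energy at B3LYP-D3/TZVP in the gas phase goes with the smaller mean share of their change in bond order that the two forming and breaking bonds have made at the transition state.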